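`CCC[C:2]1=[C:3](OC)[CH2:9][O:5][C:1](=O)[CH2:4]1`

The two bonds to watch, C4-C1 and C9-O5, stand in the ring on the left of `CCC[C:2]1=[C:3](OC)[CH2:9][O:5][C:1](=O)[CH2:4]1>>CCC[C:2]([C:3](OC)=[CH2:9])=[CH2:4].O=[C:1]=[O:5]`. As drawn, from left to right, this step is a retro-hetero-Diels-Alder loss of carbon dioxide from a 3,6-dihydro-2-pyranone to a diene. The starting material has a ring of six atoms: C1, C4, C2, C3, C9 and O5. C1 is the carbonyl carbon of a cyclic ester; it carries the carbonyl oxygen outside the ring, and O5 is the ring oxygen of that ester group. C4 is a methylene carbon between C1 and C2. C2 carries a propyl chain and is joined to C3 by the one double bond in the ring. C3 carries a methoxy group and is also bonded to C9, another methylene carbon, which is bonded to O5. No pair of atoms has to be newly joined here: every change falls on a bond that the ring already has. C4-C1 breaks, and that takes C1 off the carbon chain. C9-O5 breaks, and that takes O5 off it as well. C1 and O5 stay joined, and O5-C1 rises to a double bond. With the carbonyl oxygen on the other side of C1, this fragment leaves as carbon dioxide. On the carbon side, C4-C2 rises to a double bond, C3-C9 rises to a double bond, and C2-C3 drops to a single bond. What is new in the diene `[CH2:4]=[C:2](CCC)[C:3](=[CH2:9])OC` is an open chain with two methylene ends, C4 on C2 and C9 on C3, while the propyl chain stays on C2 and the methoxy group on C3. Gas phase, electronic energies, barriers from the reactant at its lowest located minimum; the geometries come from B3LYP-D3(BJ)/def2-SVP. The barrier of this step: 44.0 kcal/mol at M06-2X/def2-TZVP; 42.2 kcal/mol at ωB97M-V/def2-TZVP; the move, -1.8 kcal/mol. For that change the class's median is -1.4 kcal/mol over 476 steps computed alike; eight of ten lie between -1.8 kcal/mol and -0.9 kcal/mol; this step lies at the lower edge of that span. What to allow for on a next step of this class computed alike: 0.5 kcal/mol around the barrier at M06-2X/def2-TZVP with the class's median added, as in eight of ten or more of these steps. Held against this step: the sum, 42.6 kcal/mol, lies 0.4 kcal/mol from the barrier at ωB97M-V/def2-TZVP, 42.2 kcal/mol: inside the allowance.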